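Let us put the step on the board and stand back from it for a moment: `CC(C)(C)[S:7][O:9][CH2:3][C:6]#[C:8]C(F)(F)F>>CC(C)(C)[S@@:7](=[O:9])[C:8](C(F)(F)F)=[C:6]=[CH2:3]`.

The forecaster reasoned that the weak sulfur-oxygen single bond would become a strong sulfoxide bond. As drawn, from left to right, this step is a [2,3]-sigmatropic rearrangement of a propargylic sulfenate to an allenyl sulfoxide.

We should read the left side slowly. A tert-butyl group sits on S7, S7 is bonded to O9, O9 is bonded to the methylene carbon C3, C3 is bonded to C6, and C6 is joined by a triple bond to C8, which carries the trifluoromethyl group. Now the right side. S7 keeps its tert-butyl group, holds O9 by a double bond and has a new bond to C8. C8 keeps its trifluoromethyl group and starts a run of two cumulated double bonds, C8 to C6 and C6 to C3, which finishes in a methylene end. Two changes stand out on the board: C8-S7 forms and C3-O9 breaks. The drawing shows more if we go bond by bond: O9-S7 is single on the left and double on the right, C6-C3 is single on the left and double on the right, and C8-C6 is triple on the left and double on the right. The reacting atoms S7, O9, C3, C6 and C8 form a ring of five atoms at the transition state.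

What does somebody with only these drawings make of all this? The forecaster judged that the change at sulfur and oxygen would make the step clearly exothermic. It concluded that the transition state should be early and should resemble the reactant more than the product. The forecaster expected C3-O9 to be moderately stretched at that point. It expected C8-S7 to be still long, because sulfur bonds should be intrinsically long and the new bond should be only beginning to form. The forecaster reasoned that the trifluoromethyl group would make C8 the more electrophilic end of the alkyne, a premise that is probably mistaken, since such a group usually makes the far carbon, here C6, the electrophilic end. From that premise it reasoned that the group should help the lone pair on sulfur engage C8 and should lower the barrier.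

Now we turn to the calculation, and we take the energy question to begin with. Let us agree on our terms for the energies: unless the sentence names something else, read every energy as electronic energy at B3LYP-D3(BJ)/def2-SVP in the gas phase and every barrier as measured from the reactant at its lowest located minimum. How high is the climb from the structure on the left of the board? The climb comes out as a 15.4 kcal/mol barrier at B3LYP-D3(BJ)/def2-SVP in the gas phase, in electronic energy, above the reactant at its lowest located minimum. The blind forecast of 16.0 kcal/mol for the barrier in electronic energy above the reactant at its lowest located minimum at B3LYP-D3(BJ)/def2-SVP in the gas phase lies 0.6 kcal/mol over the calculated value and counts as a hit.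

What about the other end of the step? Here the calculation places a 0.6 kcal/mol reaction energy at B3LYP-D3(BJ)/def2-SVP in the gas phase, in electronic energy, between the reactant and the product, each at its lowest located minimum.

Next we walk along the two bonds that the drawing makes and breaks, beginning with the new bond to sulfur. The path closes with C8-S7 measuring 1.86 Å at the product end of the path, and the optimised saddle point has C8-S7 measuring 1.99 Å at the transition state. The forecast of 2.40 Å for C8-S7 is 0.41 Å longer than the calculated value.

Now the bond that is lost. The path opens with C3-O9 measuring 1.42 Å at the reactant end of the path, and the saddle point has C3-O9 measuring 1.74 Å at the transition state. The forecast of 1.95 Å for C3-O9 is 0.21 Å longer than the calculated value.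

Lengths alone leave us comparing unlike bonds, and we want a common scale for the electrons as well. Our terms here: charges are IAO charges and bond orders are Wiberg bond orders in the IAO basis. Sulfur and oxygen come next. The reactant end of the path has S7 with a charge of 0.28 e at the reactant end of the path and O9 with a charge of -0.49 e, and the saddle point has S7 with a charge of 0.79 e at the transition state and O9 with a charge of -0.64 e.

Let us write the bond orders around the ring on the board. The saddle point carries a C8-S7 bond order of 0.66 and a C3-O9 bond order of 0.57. The other bonds of the ring stand at a C6-C3 bond order of 1.37, an O9-S7 bond order of 1.06 and a C8-C6 bond order of 2.06.

How far along the path does this saddle point stand? C8-S7 stands at 83% of its change in bond order, and C3-O9 stands at 41% of its change in bond order. At the transition state, C3-O9 is less advanced than C8-S7. The two forming and breaking bonds have made 62% of their change in bond order on average at the transition state. The blind forecast that the transition state would be early does not hold: the saddle point is late. The def2-SVP basis is too small for the bonds of oxidised sulfur. B3LYP-D3(BJ)/def2-SVP puts this step's reaction energy too high: on the same geometries ωB97M-V/def2-TZVP gives -6.6 kcal/mol. In electronic energy the step is therefore downhill, not uphill.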